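Question: for the step `NN[C:5](CN[N:2]=[CH2:9])=[CH2:1]>>[H]/[C-:9]=[N+:2]1\NC[C:5]1(NN)[CH3:1]`, how high is the barrier at each of the levels applied to its stationary points, and by how much does each differ from the level of the geometry?

Answer. Start from the reactant `[CH2:9]=[N:2]NC[C:5](=[CH2:1])NN` as drawn. C5 is one end of a carbon-carbon double bond whose other end, C1, is a terminal methylene. C5 also bears a hydrazino group and a methylene group. That methylene group leads through an amino nitrogen to N2, and N2 is doubly bonded to C9, a second terminal methylene that carries H9.

In the product `[H]/[C-:9]=[N+:2]1\NC[C:5]1([CH3:1])NN` the bond C5-N2 forms, so a four-membered ring closes, made up of N2, the amino nitrogen, the linking methylene carbon and C5. C9-H9 breaks and C1-H9 forms, which turns C1 into a methyl group. C5-C1 drops to a single bond. As drawn, N2 then carries a positive formal charge and C9, left with one hydrogen, a negative one.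

The saddle point and the minima on both sides were optimised at B3LYP-D3(BJ)/def2-SVP; every other level is a single point on those structures. Two questions are open. What does each level give for the barrier? How large is each shift against the level of the geometry?

A convention comes before any energy: energies are given in electronic energy at B3LYP-D3(BJ)/def2-SVP in the gas phase, unless something else is named, and a barrier is counted from the minimum at the reactant end of the path.

For the barriers, with the saddle point and the minima on both sides kept as optimised at B3LYP-D3(BJ)/def2-SVP, the barrier in electronic energy above the minimum at the reactant end of the path in the gas phase comes to 72.6 kcal/mol at B3LYP-D3(BJ)/def2-SVP, 74.1 kcal/mol at B3LYP/def2-SVP and 77.9 kcal/mol at M06-2X/def2-TZVP.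

The reaction energies are next. At the level of the geometry the step has a reaction energy of 36.7 kcal/mol in electronic energy between the minima at the two ends of the path at B3LYP-D3(BJ)/def2-SVP in the gas phase. With the dispersion term left out, the single points yield a reaction energy of 36.7 kcal/mol in electronic energy between the minima at the two ends of the path at B3LYP/def2-SVP//B3LYP-D3(BJ)/def2-SVP in the gas phase. The third level returns a reaction energy of 33.5 kcal/mol in electronic energy between the minima at the two ends of the path at M06-2X/def2-TZVP//B3LYP-D3(BJ)/def2-SVP in the gas phase.

Now the shifts, in the same order of levels. As for the dispersion term, at B3LYP-D3(BJ)/def2-SVP, in electronic energy, the D3(BJ) dispersion term lowers the barrier, counted from the minimum at the reactant end of the path, by 1.5 kcal/mol. As for the third level, going from B3LYP-D3(BJ)/def2-SVP to M06-2X/def2-TZVP//B3LYP-D3(BJ)/def2-SVP, in electronic energy in the gas phase, raises the barrier, counted from the minimum at the reactant end of the path, by 5.4 kcal/mol.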